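Look with me at the step as drawn, and keep your eye on the groups that sit on and next to its reacting atoms: `C[C:2](C(C(F)(F)F)C(F)(F)F)([CH3:6])[N+:1](C)(C)[O-:9]>>C[C:2](C(C(F)(F)F)C(F)(F)F)=[CH2:6].C[N:1](C)[OH:9]`. The step drawn here, read from left to right, is a Cope elimination.

What stands on the left? One molecule, `C[C:2]([CH3:6])(C(C(F)(F)F)C(F)(F)F)[N+:1](C)(C)[O-:9]`, a tertiary amine oxide. N1 carries a formal positive charge and two methyl groups, and O9, bonded to it, carries a formal negative charge. Which carbon holds that nitrogen? C2, a carbon with no hydrogen on it: beside N1 it bears a methyl group, the methyl carbon C6, and a carbon with two trifluoromethyl groups. Where is the hydrogen that takes part? H6 is one of the three hydrogens on C6.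

What stands on the right? Two molecules. One is `[CH2:6]=[C:2](C)C(C(F)(F)F)C(F)(F)F`, an alkene, with C6 as its methylene end. The other is `C[N:1](C)[OH:9]`, dimethylhydroxylamine, in which O9 now carries the former H6. Neither of the two has a formal charge as drawn.

Which bonds are gone, then? Two bonds break. C2-N1 breaks, and this is the bond that separates the two product molecules. H6-C6 breaks as well, at the methyl carbon next to C2.

And which bonds are new? O9-H6 forms, on the atom that carried the negative charge. C6-C2, drawn single on the left, rises to a double bond.

The class is one in which one molecule becomes two; both reaction energies are differences between the separate, relaxed molecules of the two sides, product side less reactant side; everything here is at B3LYP-D3(BJ)/def2-SVP in the gas phase, the geometries and harmonic frequencies too; 298.15 K, every species an ideal gas at 1 atm; the entropy term means minus the temperature times the entropy of the product side less that of the reactant side, so lost entropy shows as a plus. This step has an electronic reaction energy of -6.7 kcal/mol; in free energy it stands at -25.4 kcal/mol: a correction of -18.7 kcal/mol. -16.2 kcal/mol is the entropy term by itself: splitting one molecule into two trades vibration for translation and rotation; the remaining -2.5 kcal/mol of the correction comes from zero-point energy and thermal enthalpy. Over all 8,900 computed steps in which one molecule becomes two, whatever their class, none larger than 27 non-hydrogen atoms, -15.2 kcal/mol is the median correction, and from -17.1 kcal/mol to -13.4 kcal/mol lie four in five; for a similar step of a class not counted here the rule by the count of molecules says: take 15.2 kcal/mol off its electronic reaction energy; margin 1.9 kcal/mol. That margin comes from the steps counted, most of which lose a small molecule, and does not hold for every class: many steps that split a molecule take off about 18 kcal/mol. Narrowed to this class (86 counted steps) the median correction is -17.2 kcal/mol and four in five fall between -18.5 kcal/mol and -16.3 kcal/mol; the step told here stands under that range. To estimate the reaction energy in free energy of a further step of this class, take 17.2 kcal/mol off its electronic reaction energy and allow a margin of 1.3 kcal/mol, that range's farthest reach from its median, which covers at least four in five of the counted steps; a margin here is on the correction alone, not on the reaction energy's own accuracy. This step by the count of molecules: -21.9 kcal/mol, against -25.4 kcal/mol from the calculation, a gap of 3.5 kcal/mol, outside the count's margin of 1.9 kcal/mol. By the class's rule the estimate is -6.7 kcal/mol less 17.2 kcal/mol, or -23.9 kcal/mol: a gap of 1.5 kcal/mol to the computed -25.4 kcal/mol, outside that rule's margin of 1.3 kcal/mol; on this step the class's rule is the closer of the two.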